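`Clc1ccc([N:8]=[N+:2]=[N-:5])cc1.C[C:4]1=[CH:1]C1`

The bonds change in a ring of five atoms, N8, N2, N5, C1 and C4. Three of them come from the azide group of `Clc1ccc([N:8]=[N+:2]=[N-:5])cc1`. In that molecule N8 carries the chlorophenyl ring, N2 is the middle nitrogen with the formal positive charge, and N5 is the terminal nitrogen with the formal negative charge. The other two atoms, C4 and C1, are the doubly bonded carbons in the three-membered ring of `C[C:4]1=[CH:1]C1`, where C4 bears the methyl group and C1 a hydrogen. In the product `C[C@@:4]12C[C@@H:1]1[N:5]=[N:2][N:8]2c1ccc(Cl)cc1` the bond N8-C4 forms and the bond N5-C1 forms, while C4-C1 drops to a single bond and N8-N2 drops to a single bond. The three-membered carbon ring stays intact and shares the C4-C1 edge with the new ring of three nitrogens and two carbons. How high is the saddle point between the two molecules and this bicycle? And which number is meant when one speaks of its barrier, given that one stationary point can be quoted in several kinds of energy? A convention comes before any value: energies are given in electronic energy at ωB97M-V/def2-TZVP//B3LYP-D3(BJ)/def2-SVP in the gas phase, unless something else is named, and a barrier is counted from the separated molecules. On this footing the calculation finds a 14.9 kcal/mol barrier in electronic energy above the separated molecules at ωB97M-V/def2-TZVP//B3LYP-D3(BJ)/def2-SVP in the gas phase. The next kind of energy includes the zero-point energy. Zero-point energy is the vibrational energy that a molecule keeps even in its lowest quantum state, summed over all its normal modes. For this step, going from electronic energy to electronic energy with zero-point energy at B3LYP-D3(BJ)/def2-SVP in the gas phase moves the barrier, counted from the separated molecules, by 0.8 kcal/mol, which counts as about the same. The thermal terms follow, and going from electronic energy to enthalpy at B3LYP-D3(BJ)/def2-SVP in the gas phase moves the barrier, counted from the separated molecules, by 0.3 kcal/mol, which counts as about the same. What happens when the count passes to free energy, with two separate molecules on one side and a single saddle point on the other? Here going from electronic energy to free energy (harmonic, 1 atm) at B3LYP-D3(BJ)/def2-SVP in the gas phase raises the barrier, counted from the separated molecules, by 13.0 kcal/mol. The computed result is a 27.9 kcal/mol barrier in free energy (harmonic, 1 atm) above the separated molecules at ωB97M-V/def2-TZVP//B3LYP-D3(BJ)/def2-SVP in the gas phase. That value depends on the chosen standard state, and the same harmonic treatment yields a 26.0 kcal/mol barrier in free energy (harmonic, 1 M) above the separated molecules at ωB97M-V/def2-TZVP//B3LYP-D3(BJ)/def2-SVP in the gas phase. The remaining choice concerns the softest vibrations, which the harmonic formula handles in one way and the correction after Grimme in another. With that correction the saddle point stands at a 28.8 kcal/mol barrier in free energy (low modes after Grimme, 1 atm) above the separated molecules at ωB97M-V/def2-TZVP//B3LYP-D3(BJ)/def2-SVP in the gas phase.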